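The question is this: for the step `C[C:5](O)([C:3](N)=[O:8])[C:9](N)=O>>C/[C:5](O)=[C:3](/N)[O:8][C:9](N)=O`, how high is the barrier, how long are the two bonds to C9 at the transition state, and how far along the path does that transition state lie?

First thought on seeing the structures: this would be a shift of a carbamoyl group from carbon to oxygen. As drawn, C5 carries a methyl group, a hydroxyl group and two amide carbons, C3 and C9. C3 bears an amino group and a double bond to O8, and C9 bears an amino group and a carbonyl oxygen of its own. In the product, C5 keeps its methyl and hydroxyl groups and is double-bonded to C3, which keeps its amino group. O8 now links C3 to C9. So C5-C9 breaks and C9-O8 forms, while C5-C3 rises to a double bond and C3-O8 drops to a single bond. At the transition state the reacting atoms C5, C3, O8 and C9 form a ring of four atoms.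

The forecaster reasoned that the electrons left on C5 would fold into the new double bond to C3. It reasoned that O8 would then capture the migrating carbon. The forecaster judged that a neutral acyl shift across four centres should be strongly disfavoured. It argued that the migrating carbon would have to be attacked while its bond to C5 stretched. The forecaster thought that the amide nitrogen on C9 would make that carbon a poor electrophile. The amide nitrogen on C3 should help somewhat by supporting positive character at C3. The hydroxyl group on C5 should likewise stabilise the developing enol. Even so, the forecaster reasoned that the product would trade a carbonyl-rich tertiary alcohol for an enol. The step should therefore be uphill, and the transition state should resemble the product. The forecaster expected the breaking bond to be well stretched and the forming bond to be only moderately longer than its final value. The forecaster guessed a value for the barrier and a value for C5-C9, with C9-O8 a bit shorter; it concluded that the transition state would be late.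

The first thing to settle is the height of the climb. In the calculation, the level is ωB97M-V/def2-TZVP//B3LYP-D3(BJ)/def2-SVP in the gas phase and the energies are given in electronic energy, unless something else is named; a barrier is counted from the minimum at the reactant end of the path. Three functionals can be set side by side here: the barrier in electronic energy above the minimum at the reactant end of the path in the gas phase, always with the saddle point and the minima on both sides as optimised at B3LYP-D3(BJ)/def2-SVP, comes to 76.7 kcal/mol at B3LYP-D3(BJ)/def2-SVP, 76.1 kcal/mol at M06-2X/def2-TZVP and 76.3 kcal/mol at ωB97M-V/def2-TZVP. The blind forecast of 43.0 kcal/mol for the barrier in electronic energy above the minimum at the reactant end of the path at ωB97M-V/def2-TZVP//B3LYP-D3(BJ)/def2-SVP in the gas phase lies 33.3 kcal/mol under the calculated value. The step as a whole comes with a reaction energy in electronic energy between the minima at the two ends of the path at ωB97M-V/def2-TZVP//B3LYP-D3(BJ)/def2-SVP in the gas phase that comes to 26.4 kcal/mol.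

Now the course of the bonds. Along the path the bonds change in one stage. The bond being broken shows C5-C9 at 1.55 Å at the reactant end of the path and C5-C9 at 2.11 Å at the transition state. The forecast of 2.05 Å for C5-C9 is 0.06 Å shorter than the calculated value and counts as a hit. The new bond to oxygen appears as C9-O8 at 1.36 Å at the product end of the path, set against C9-O8 at 1.65 Å at the transition state. The forecast of 1.85 Å for C9-O8 is 0.20 Å longer than the calculated value.

Lengths alone leave the electronic side of the saddle point open, and for that the charges are IAO charges and the bond orders are of Wiberg's kind, in the IAO basis, at B3LYP-D3(BJ)/def2-SVP. For the two bonds to C9, the optimised structure has a bond order of 0.57 for C9-O8 at the transition state and a bond order of 0.33 for C5-C9. For the two bonds to C3, it has a bond order of 1.21 for C5-C3 and a bond order of 1.18 for C3-O8. The atoms tell their part as well: C9 carries 0.42 e on C9 at the reactant end of the path, against 0.52 e on C9 at the transition state. C5 carries 0.14 e on C5 at the reactant end of the path, against 0.04 e on C5 at the transition state. O8 carries -0.52 e on O8 at the reactant end of the path, against -0.45 e on O8 at the transition state.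

How far have the bonds come? C9-O8 stands at 57% of its change in bond order, and C5-C9 stands at 64% of its change in bond order. The two forming and breaking bonds have made 60% of their change in bond order on average. Across the two bonds the step has a synchronicity of 0.94 at the transition state.

That leaves the place of the saddle point on the path. The blind forecast that the transition state would be late holds: this is a late transition state.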